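Groups at the reacting atoms, read off `C[N+:7](=[CH2:8])[N-:3]C(=O)C(F)(F)F.O=C[CH:1]=[CH2:5]>>C[N:7]1[CH2:8][C@H:1](C=O)[CH2:5][N:3]1C(=O)C(F)(F)F`. The step drawn here, read from left to right, is a 1,3-dipolar cycloaddition of an azomethine imine to an alkene. N7 carries a methyl group and a formal plus charge, and it is double-bonded to C8, a methylene end with two hydrogens. Its neighbour N3 carries the formal minus charge and a trifluoroacetyl group, which is a carbonyl with a trifluoromethyl group on it. The other molecule on the left is a three-carbon aldehyde: C5 is a methylene end, double-bonded to C1, and C1 holds one hydrogen and the formyl group. On the right stands a single molecule, built around a saturated five-membered ring of N3, N7, C8, C1 and C5, with the two nitrogens adjacent. Two bonds form, C8-C1 and N3-C5: C8 bonds to the formyl-bearing carbon and N3 to the alkene's methylene end. C8-N7 drops to a single bond, and C1-C5 drops to a single bond. Both formal charges are gone. C1 is now a ring stereocentre, drawn with one defined configuration, with the formyl group and a hydrogen on it. One set of geometries, optimised at B3LYP-D3(BJ)/def2-SVP, serves both levels; each reaction energy is taken between the separate, relaxed molecules of the two sides; the energies are electronic, in the gas phase. From B3LYP-D3(BJ)/def2-SVP to B3LYP-D3(BJ)/def2-TZVP this step's reaction energy goes from -42.9 kcal/mol to -33.2 kcal/mol, a shift of +9.7 kcal/mol. Over 494 counted steps of this class, the shift has its median at +9.0 kcal/mol; +8.1 kcal/mol to +10.1 kcal/mol holds eight of ten; this step, one of those counted, lies inside that span. Given a further step of the class, the class's rule gives that step's reaction energy at B3LYP-D3(BJ)/def2-TZVP as the one at B3LYP-D3(BJ)/def2-SVP plus 9.0 kcal/mol; 1.1 kcal/mol is the margin, that span's farthest reach from its median; such a margin covers the move from one level to the other and says nothing of the error left at the second. Worked on this step, -42.9 kcal/mol plus 9.0 kcal/mol makes -33.9 kcal/mol; the calculation at B3LYP-D3(BJ)/def2-TZVP has -33.2 kcal/mol, a gap of 0.7 kcal/mol, inside the margin; the rule aside, 9.7 kcal/mol separates the value at B3LYP-D3(BJ)/def2-SVP from the value at B3LYP-D3(BJ)/def2-TZVP.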